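`C[N+:3](C)([C@@H:7](C(=O)C(F)(F)F)[CH3:6])[O-:8]`

Two methyl groups and a formally negative O8 sit on the formally positive N3, and N3 is joined to C7 in the reaction you see here: `C[N+:3](C)([C@@H:7](C(=O)C(F)(F)F)[CH3:6])[O-:8]>>O=C(C(F)(F)F)[CH:7]=[CH2:6].C[N:3](C)[OH:8]`. As drawn, from left to right, this step is a Cope elimination. What sits on C7? One hydrogen, the methyl carbon C6, and a carbonyl carbon that bears a trifluoromethyl group. C6 carries three hydrogens, and H6 is the one that moves. What is the reactant, then? It is an amine oxide, `[CH3:6][C@H:7](C(=O)C(F)(F)F)[N+:3](C)(C)[O-:8]`. Which bonds change? H6 passes from C6 to O8: the H6-C6 bond breaks and the H6-O8 bond forms. The C7-N3 bond breaks as well, and C6-C7 rises to a double bond. What do you get from this? Two molecules. One of them, `[CH2:6]=[CH:7]C(=O)C(F)(F)F`, is a trifluoromethyl ketone with a vinyl group on its carbonyl carbon, and C7 and C6 are the two alkene carbons of that group. The other, `C[N:3](C)[OH:8]`, is dimethylhydroxylamine, in which O8 carries the former H6. N3 and O8 are both formally neutral there.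

No structure was relaxed in a solvent model: each such model acts on the gas-phase geometries as they are; barriers are told in electronic energy, at B3LYP-D3(BJ)/def2-SVP; as its zero a barrier has the reactant at its lowest located minimum. For this step a barrier of 18.8 kcal/mol in a conductor-like polarizable continuum model of acetonitrile stands beside one of 18.5 kcal/mol in the SMD (solvation model based on density) continuum model of acetonitrile: the change of model shifts the barrier by -0.3 kcal/mol. Among the steps counted for the class, 64 in all, the median of the shifts is -1.2 kcal/mol, and -1.6 kcal/mol to -0.8 kcal/mol is the span of eight in ten; this step belongs to those counted and lies above that span. When a further step of the class is taken up, to get the barrier in the SMD model of acetonitrile, take 1.2 kcal/mol off the one in the conductor-like model of acetonitrile; the margin that goes with the estimate is 0.4 kcal/mol, the span's greatest distance from the median; that margin is on the change of model alone. Carried out on this step, the rule gives 18.8 kcal/mol less 1.2 kcal/mol, that is 17.6 kcal/mol, beside 18.5 kcal/mol computed in the SMD model of acetonitrile; the gap, 0.9 kcal/mol, lies outside the margin; had nothing been taken off, only 0.3 kcal/mol would lie between the two: this step is served better without the rule. On the same geometries the more reliable ωB97M-V/def2-TZVP puts this step's gas-phase barrier 12.9 kcal/mol higher than B3LYP-D3(BJ)/def2-SVP does.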